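`[Pd+:4]([C@@H:3]([CH2:6]c1cncc(n1)C(Nc1ncc(C)s1)=O)C(=O)OC)(<-[P:1](C)(C)C)<-[P:5](C)(C)C`

Next to Pd4 I see P1, P5 and C3, and C3 also carries a methyl ester. I write the step down. `[Pd+:4]([C@@H:3]([CH2:6]c1cncc(n1)C(Nc1ncc(C)s1)=O)C(=O)OC)(<-[P:1](C)(C)C)<-[P:5](C)(C)C>>[PdH+:4]<-1(<-[P:1](C)(C)C)(<-[P:5](C)(C)C)<-[CH:6](=[CH:3]1C(OC)=O)c1cncc(C(Nc2ncc(C)s2)=O)n1`

Both energies and geometries rest on a neural network potential, OrbMol v2. An arrow shows a ligand atom that lends electrons to the metal, and neighbouring carbons with arrows are held side-on as one unit. In the starting complex Pd4 bears two trimethylphosphine ligands. The system is a cation with one charge, taken without a counterion.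

Now I walk along the chain. C3 is bonded to C6, and C6 carries H6 and a pyrazine ring. That ring bears an amide, and the amide nitrogen bears a thiazole ring with a methyl group. Those far groups keep all their bonds, and I set them aside. My eye stays on C3, C6, H6 and the metal. What happens here is a beta-hydride elimination at cationic palladium. In the drawing Pd4-H6 forms while C6-H6 breaks; C6 joins Pd4 as part of the bound alkene.

The drawing leaves me with questions. Where is H6 before it moves? At the start H6 and C6 are held by Pd4 in an agostic contact that is not drawn. Which places on the metal do the atoms take? On Pd4, C3 lies opposite P1 at the start and the former H6 opposite P5 at the end; forms with the ligands rearranged were left out. How do the ester and the ring lie across C3-C6 at the end? The bound alkene ends with its two groups on opposite sides of the double bond.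

With that picture in hand, I turn to the shape at each point. I begin with the atom in motion. C6-H6 runs from 1.18 Å in the reactant form to 1.73 Å at the transition state. Pd4-H6 is 1.58 Å at the saddle point and 1.55 Å in the product form. I go on to the carbon frame. In the reactant form Pd4-C6 is 2.35 Å, at the saddle point 2.28 Å. Pd4-C3 runs from 2.05 Å through 2.16 Å in the transition structure to 2.28 Å. C3-C6 is 1.50 Å in the reactant form, 1.40 Å at the saddle and 1.37 Å in the product form. The phosphorus atoms come last. Pd4-P5 runs from 2.27 Å through 2.36 Å at the saddle point to 2.39 Å. Pd4-P1 stands at 2.30 Å at the saddle, against 2.36 Å in the reactant form and 2.27 Å in the product form.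

I check where the energies come from. OrbMol v2 imitates ωB97M-V/def2-TZVPD, and a small network trained at that level on similar steps corrected the electronic energies. Zero-point energy is not part of the electronic energies, and a hydrogen moves in this step. Energies are gas-phase electronic energy, measured from the starting minimum. The step needs a climb of 6.2 kcal/mol to the saddle point. A single initial conformer lies behind the barrier. I look at the far end of the profile. The step ends 3.4 kcal/mol above its start. One barrier of the step, forward or back, is near the error of the method. The earlier and later steps of the cycle were left out.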